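`CC[C:7](=[O:4])/[C:8](COC)=[C:6](/C)[O:1][C:3](C)=O>>CC/[C:7]([O:4][C:3](C)=O)=[C:8](\COC)[C:6](C)=[O:1]`

`CC[C:7](=[O:4])/[C:8](c1ccoc1)=[C:6](/C)[O:1][C:3](C)=O>>CC/[C:7]([O:4][C:3](C)=O)=[C:8](\c1ccoc1)[C:6](C)=[O:1]`

Read from left to right, both reactions drawn here are of one class: each is a 1,5-shift of an acyl group between the two oxygens of an enol ester of a 1,3-dicarbonyl compound.

Both reactions share one skeleton: a chain of three carbons, C7, C8 and C6, with an ethyl group on C7 and a methyl group on C6. In each reactant, C7 is a ketone carbon double-bonded to O4, C8 and C6 are joined by a carbon-carbon double bond, and C6 carries O1, which bears an acetyl group with C3 as its carbonyl carbon. In the methoxymethyl member and the 3-furyl member alike, O4-C3 forms and O1-C3 breaks, so the acetyl group ends on the other oxygen. In the same step, C7-C8 rises to a double bond and C6-O1 rises to a double bond, while O4-C7 drops to a single bond and C8-C6 drops to a single bond. The one change between the two reactions is the group on C8. The methoxymethyl member has a methylene carbon there, bearing a methoxy group. The 3-furyl member has a furan ring there, attached through a ring carbon that is one atom removed from the ring oxygen. C8 is bonded to neither oxygen and to C3 in neither reactant nor product; C6 and C7 stand between it and O1 and O4. Each product is again an enol ester: C7 carries the ethyl group and the acetylated O4, C8 keeps its group, and C6 with O1 and its methyl group is a methyl ketone.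

Gaps of 1.0 kcal/mol or less are left uncalled; the zero of both barriers is the reactant at its lowest located minimum; one set of geometries, from B3LYP-D3(BJ)/def2-SVP, serves both kinds of energy, and the harmonic frequencies come from there too; the numbers compared are barriers at B3LYP-D3(BJ)/def2-SVP in the gas phase; a free energy here means 298.15 K and an ideal gas at 1 atm for every molecule.

In electronic energy the calculation gives 13.5 kcal/mol for the methoxymethyl member and 12.2 kcal/mol for the 3-furyl member, a gap of 1.3 kcal/mol with the 3-furyl member as the lower.

In free energy one finds a barrier of 14.3 kcal/mol for the methoxymethyl member and of 13.2 kcal/mol for the 3-furyl member; the gap is 1.1 kcal/mol, and the lower barrier is the 3-furyl member's.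

From electronic energy to free energy the methoxymethyl member's barrier moves by +0.8 kcal/mol and the 3-furyl member's by +1.0 kcal/mol; the gap between the two, counted as the 3-furyl member's barrier less the methoxymethyl member's, changes from -1.3 kcal/mol to -1.1 kcal/mol, by 0.2 kcal/mol.

Over 311 counted pairs, made of 235 reactions of this class, the sizes of the moves have these medians: 0.6 kcal/mol for a barrier, 0.4 kcal/mol for a gap; for eight of ten gaps the move is 0.7 kcal/mol or less; of the 175 pairs whose gap is called in electronic energy, the order in free energy is the same in 148, the reverse in none and too close to call in 27; the count takes in this pair too.

For a further pair of this class, what the gap is in electronic energy serves as the estimate in free energy, and eight of ten stay within 0.7 kcal/mol of that; a single barrier moves further, though by less than twice as much: 0.6 kcal/mol in the median against 0.4 kcal/mol; these numbers are on the change of the kind of energy alone, not on how true the harmonic treatment is.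

Here the gap moves by 0.2 kcal/mol, which is within the allowance of 0.7 kcal/mol; the 3-furyl member has the lower barrier in electronic energy and in free energy alike: the order holds.

How often such an estimate holds was counted on some computed cases of the class; for further cases it may hold less often.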